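I begin with the drawn structure: `O=C(O)c1cn(C2CC2)c2cc(N3C[CH2:1][N:3]([C:7](=[O:2])[C@@H:4]4Oc5ccccc5O[CH2:6]4)[CH2:5]C3)c([N+](=O)[O-])cc2c1=O`. The neural network potential OrbMol v2 provided the energies and coordinates. I start at the far end, at the carboxylic acid on the quinolone core. The acid sits on the ring carbon beside the ring ketone. I go on to the ring nitrogen, which carries a cyclopropyl group. Then I cross to the benzene ring of the core. A nitro group sits there, and on the neighbouring ring carbon sits a piperazine ring, held through its own nitrogen. I walk around the piperazine ring by way of C1 and reach N3, the opposite nitrogen. C5 is the other ring carbon on N3. N3 also carries the carbonyl carbon C7, with its oxygen O2. C7 leads on to C4, the stereocentre of a benzodioxane ring. C4 holds a ring oxygen and the ring methylene C6, and a benzene ring is fused on the far side. The moving part is C7-N3. No bond forms or breaks: this is a rotation around the carbon-nitrogen bond in a tertiary amide.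

The drawing gives me one form, and start and end look alike. It leaves me with questions. Which ring carbon holds the side of O2 at each end? Where do C1 and C5 go at the top? Does N3 stay flat up there? Does C7-N3 stretch? Does the benzodioxane ring sit still while the carbonyl turns? How high is the climb, and does either end lie lower?

I take the ends first. The side of O2 is held by C5 at the outset and by C1 at the finish. I follow the torsions next. At the outset the torsion O2-C7-N3-C5 is about 5°, at the top 62°, at the finish about 165°. At the outset the torsion angle O2-C7-N3-C1 is about -165°, at the top -65°, at the finish about 0°. At the top both groups on N3 lean toward O2, one on each face of the carbonyl plane. Now I look at the nitrogen. The angle sum at N3 is 359° at the outset, about 335° at the top and 358° at the finish. C7-N3 measures 1.43 Å at the top, against 1.35 Å at the outset and 1.36 Å at the finish. Then I look past the carbonyl. At the outset C7-C4 is 1.53 Å, at the top 1.53 Å, at the finish 1.54 Å. The group joined through C7-C4 turns as well. At the outset the torsion angle N3-C7-C4-C6 is about -110°, at the top -109°, at the finish about -175°. OrbMol v2 was built to copy ωB97M-V in def2-TZVPD.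

I turn to the energies. The zero is the starting form, in gas-phase electronic energy, except where stated. The path takes a climb of 14.0 kcal/mol in electronic energy to the saddle point. I then read off a barrier of 13.9 kcal/mol in free energy (298 K, one atmosphere, Grimme's treatment of low modes). The path was traced from a single initial conformer. The end minus the start is 0.4 kcal/mol in electronic energy, too little to call one the lower. In free energy at 298 K the end lies at 0.0 kcal/mol against the start. Just one of the two ways over the top was followed.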